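`C[C@@H:7]1[C:4](=[O:6])[CH2:3][CH:5]=[C:1]1c1ccccc1F>>C/[CH:7]=[C:1](/c1ccccc1F)[CH:5]=[CH2:3].[C-:4]#[O+:6]`

`C[C@H:7]1[C:4](=[O:6])[CH2:3][CH:5]=[C:1]1C(F)(F)F>>C/[CH:7]=[C:1](/C(F)(F)F)[CH:5]=[CH2:3].[C-:4]#[O+:6]`

Read from left to right, both reactions drawn here are of one class: each is a cheletropic loss of carbon monoxide from a cyclic ketone to a diene.

Common to the 2-fluorophenyl member and the trifluoromethyl member is the skeleton: a five-membered ring holding a ketone and one carbon-carbon double bond, with a methyl group on a ring carbon. C4 is the carbonyl carbon, double-bonded to O6. On one side it is joined to C3, a ring methylene; on the other to C7, which carries the methyl group and one hydrogen. C3 is joined to C5, C5 is double-bonded to C1, and C1 closes the ring to C7. Two bonds break in each reaction, C7-C4 and C3-C4. No new bond forms between atoms that were apart. C7-C1 rises to a double bond, C5-C3 rises to a double bond, C4-O6 rises to a triple bond, and C1-C5 drops to a single bond. C4 leaves with O6 as carbon monoxide. The other product is an open-chain diene, with C3 as its methylene end and C7 as the carbon bearing the methyl group. The one group that differs between the members sits on C1: a 2-fluorophenyl ring in one, a trifluoromethyl group in the other. C1 keeps its three neighbours throughout and stands next to C7, an atom that loses its bond to C4, and two bonds away from C4 itself.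

Each structure is optimised at B3LYP-D3(BJ)/def2-SVP, and the harmonic frequencies are computed on it at the same level; the level B3LYP-D3(BJ)/def2-SVP and the gas phase apply to every barrier here; which barrier is the lower is said only for gaps over 1.0 kcal/mol; for either member a barrier is the height above the reactant at its lowest located minimum; for the free energies every molecule counts as an ideal gas at 1 atm and 298.15 K.

In electronic energy, the 2-fluorophenyl member has a barrier of 57.3 kcal/mol and the trifluoromethyl member one of 56.2 kcal/mol; the gap is 1.1 kcal/mol, and the lower barrier is the trifluoromethyl member's.

The barriers in free energy are 53.8 kcal/mol for the 2-fluorophenyl member and 52.5 kcal/mol for the trifluoromethyl member; between the two lies a gap of 1.3 kcal/mol, the trifluoromethyl member being the lower.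

Going from electronic energy to free energy, the barrier of the 2-fluorophenyl member moves by -3.5 kcal/mol, that of the trifluoromethyl member by -3.7 kcal/mol; with its sign, as the trifluoromethyl member's barrier less the 2-fluorophenyl member's, the gap reads -1.1 kcal/mol and then -1.3 kcal/mol: a move of 0.2 kcal/mol.

Over 320 counted pairs, made of 264 reactions of this class, a single barrier moves by a median of 3.0 kcal/mol, the gap of a pair by a median of 0.3 kcal/mol, signs left aside; eight of ten gaps stay within 0.8 kcal/mol; 131 of the pairs have a gap that is called in electronic energy: in free energy the order is kept in 111 of these, turned round in none and too close to call in 20; this pair is among those counted.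

When a further pair of the class is taken up, carry the gap over from electronic energy to free energy unchanged and allow 0.8 kcal/mol, which covers eight cases of ten; the barriers themselves move at least twice as far: 3.0 kcal/mol in the median against 0.3 kcal/mol; what is counted is what the change of the kind of energy does to a pair's gap, not the error of the harmonic treatment.

With 0.2 kcal/mol, the move of this pair's gap lies within the allowance of 0.8 kcal/mol; the pair's order holds: the trifluoromethyl member has the lower barrier in electronic energy and in free energy.

How often such an estimate holds was counted on some computed cases of the class; for further cases it may hold less often.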